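`CCC[CH2:9][OH:4].CC(C)(Cl)[CH:8]=[O:5]`

The bonds to be made are H9-C8 and H4-O5, and the bonds to be broken are H9-C9 and O4-H4, in the reaction `CCC[CH2:9][OH:4].CC(C)(Cl)[CH:8]=[O:5]>>CCC[CH:9]=[O:4].CC(C)(Cl)[CH2:8][OH:5]`. As drawn, from left to right, this step is an uncatalysed transfer of two hydrogens from an alcohol to a carbonyl group. The alcohol `CCC[CH2:9][OH:4]` carries H4 on O4 and H9 on C9, and C9 also bears O4 and a propyl chain. The carbonyl compound `CC(C)(Cl)[CH:8]=[O:5]` has C8 joined to O5 by a double bond, and the carbon next to C8 bears a chlorine atom and two methyl groups. The bond to that chlorine is drawn alike on both sides. H9 moves from C9 to C8, and H4 moves from O4 to O5. One carbon-hydrogen bond and one oxygen-hydrogen bond are lost from the alcohol, and the same two kinds of bond appear on the carbonyl compound. C9-O4 rises to a double bond, and C8-O5 drops to a single bond. On the right of the arrow stand the carbonyl compound `CCCC=O` and the alcohol `CC(C)(Cl)CO`.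

Unless something else is named, an energy here is an electronic energy at B3LYP-D3(BJ)/def2-SVP in the gas phase and a barrier is counted from the complex of the two partners. In addition, the bond orders are of Wiberg's kind, in the IAO basis. The atoms to watch along the path are H9 and H4, each with the two heavy atoms between which it moves. At 3% of the stretch of the path in which the bonds change, the electronic energy at B3LYP-D3(BJ)/def2-SVP in the gas phase is 9.7 kcal/mol above the complex of the two partners, with H9-C8 at 1.89 Å (bond order 0.06), H4-O5 at 1.71 Å (0.08), H9-C9 at 1.11 Å (0.87), O4-H4 at 0.97 Å (0.79).

Where along this stretch does the transition state lie? The transition state is reached at 51% of the stretch of the path in which the bonds change. How high does it stand? The calculation gives a 26.3 kcal/mol barrier at B3LYP-D3(BJ)/def2-SVP in the gas phase, in electronic energy, above the complex of the two partners. Beside that figure stands a 30.0 kcal/mol barrier at ωB97M-V/def2-TZVP//B3LYP-D3(BJ)/def2-SVP in the gas phase, in electronic energy, above the complex of the two partners. How far have H9-C8, H4-O5, H9-C9 and O4-H4 come at this saddle point? At the transition state the four forming and breaking bonds stand, on average, at 49% of their change in bond order; under 40% counts as early and over 60% as late, so it is central; the per cent of the stretch measures something else, the place on the way. Do the two breaking bonds, H9-C9 and O4-H4, change together or one after the other? Along the path H9-C9 and O4-H4 change together. The path has a single stage.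

The view returns to H9 and H4, now on the product side of the transition state. At 75% of the stretch of the path in which the bonds change, the electronic energy at B3LYP-D3(BJ)/def2-SVP in the gas phase is 14.0 kcal/mol above the complex of the two partners, with H9-C8 at 1.11 Å (bond order 0.82), H4-O5 at 0.99 Å (0.70), H9-C9 at 1.66 Å (0.12), O4-H4 at 1.48 Å (0.17). At 75% of that stretch the path is not yet at its end: the energy there lies 17.5 kcal/mol above the minimum at the product end of the path. The step as a whole has a -3.5 kcal/mol reaction energy at B3LYP-D3(BJ)/def2-SVP in the gas phase, in electronic energy, between the minima at the two ends of the path.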